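Question: in the step `C[CH2:5][NH:6][CH2:3][CH2:4]C>>C/[CH:5]=[NH+:6]\[CH2-:3].C[CH3:4]`, which bonds are made and broken, and what barrier does the step have?

Answer: the bond to be made is C4-H5, and the bonds to be broken are C3-C4 and C5-H5. A class means here the same pattern of bonds that form, break or change their order, between the same elements; its members are steps of two public data sets, computed anew.

The reactant `C[CH2:4][CH2:3][NH:6][CH2:5]C` is ethyl propyl amine, a neutral secondary amine. Its nitrogen, N6, bears one hydrogen and two carbon chains. On one side of N6 stands the ethyl group: its methylene carbon C5 carries H5, a second hydrogen and a methyl group. On the other side stands the propyl group: its methylene carbon C3 carries two hydrogens and is bonded to N6 and to C4, and C4 is a second methylene carbon, which carries the terminal methyl group. H5 passes from C5 to C4, and C4 leaves C3, taking its methyl group along. At the saddle point the reacting atoms C3, C4, H5, C5 and N6 form a ring of five atoms.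

One molecule gives two. The fragment that holds C4 is ethane, `C[CH3:4]`, in which C4 bears the former H5 beside its two original hydrogens and the methyl group. The other fragment is `[CH2-:3]/[NH+:6]=[CH:5]\C`, which holds the remaining reacting atoms. C5-N6 rises to a double bond. C5 now bears one hydrogen and the methyl group, N6 bears its hydrogen and a formal positive charge, and C3 bears two hydrogens and a formal negative charge. C3-N6 is drawn as a single bond on both sides.

Barriers from the minimum at the reactant end of the path, in electronic energy, in the gas phase, on geometries optimised at B3LYP-D3(BJ)/def2-SVP. +0.4 kcal/mol: by so much this step's barrier moves from M06-2X/def2-TZVP, 86.7 kcal/mol, to ωB97M-V/def2-TZVP, 87.1 kcal/mol. Over 79 steps of the class, computed alike, that change has a median of +0.4 kcal/mol; its middle eight tenths run from -0.1 kcal/mol to +0.8 kcal/mol: this step lies inside that span. Between M06-2X/def2-TZVP and ωB97M-V/def2-TZVP the class's median move is small, +0.4 kcal/mol: on a next step of this class computed alike it is the allowance that counts: 0.5 kcal/mol around the barrier at M06-2X/def2-TZVP with the median added, as in eight of ten or more of these steps. On this step itself 86.7 kcal/mol with the median added gives 87.1 kcal/mol, 0.0 kcal/mol from the 87.1 kcal/mol at ωB97M-V/def2-TZVP: within that allowance; taken as it is, the barrier at M06-2X/def2-TZVP misses that at ωB97M-V/def2-TZVP by 0.4 kcal/mol; this step is one of the 79 steps counted.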